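Student: If I take the saddle point of this step, how far does its barrier differ from level to level?

Tutor: Let us begin with the drawing, `C[N-:6][N+:5]#[C:3]C(F)(F)F.CCC[C:2]#[N:1]>>CCC[c:2]1[n:6](C)[n:5][c:3](C(F)(F)F)[n:1]1`. On the left stands a chain of three atoms, N6, N5 and C3. N6 carries a methyl group and the formal negative charge, N5 carries the formal positive charge, and C3 carries the trifluoromethyl group. The second molecule is a nitrile: C2 bears a propyl chain and is triple-bonded to N1. On the right you see a five-membered ring running N1, C2, N6, N5, C3 and back to N1, with each of the three groups still on its old atom. So two bonds must form, C3-N1 and N6-C2.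

The step drawn here, read from left to right, is a 1,3-dipolar cycloaddition of a nitrile imine to a nitrile.

At the saddle point the reacting atoms form a ring of five atoms. That saddle point and the minima on both sides were optimised at B3LYP-D3(BJ)/def2-SVP in the gas phase, and every other level here is a single point on those geometries. Your question now splits in two. What does going to each other level do to the barrier? And how high is the barrier at each level?

Unless something else is named, an energy here is an electronic energy at B3LYP-D3(BJ)/def2-SVP in the gas phase, and a barrier is counted from the separated molecules.

Take the dispersion term first. At B3LYP-D3(BJ)/def2-SVP, in electronic energy, the D3(BJ) dispersion term lowers the barrier, counted from the separated molecules, by 5.0 kcal/mol. Now a level with another functional and another basis set. Going from B3LYP-D3(BJ)/def2-SVP to M06-2X/6-31G(d)//B3LYP-D3(BJ)/def2-SVP, in electronic energy in the gas phase, raises the barrier, counted from the separated molecules, by 2.8 kcal/mol. The next level again has a functional and a basis set of its own. Going from B3LYP-D3(BJ)/def2-SVP to ωB97X-D/6-311+G(d,p)//B3LYP-D3(BJ)/def2-SVP, in electronic energy in the gas phase, raises the barrier, counted from the separated molecules, by 4.2 kcal/mol.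

Now the barriers themselves. Keeping the structures of the saddle point and of the minima on both sides as B3LYP-D3(BJ)/def2-SVP gave them, the barrier in electronic energy above the separated molecules in the gas phase is 4.7 kcal/mol at B3LYP-D3(BJ)/def2-SVP, 9.7 kcal/mol at B3LYP/def2-SVP, 7.5 kcal/mol at M06-2X/6-31G(d) and 8.9 kcal/mol at ωB97X-D/6-311+G(d,p).

One more question remains, on the two ends of the step: what energy lies between the two sides, level by level? The calculation gives a reaction energy in electronic energy between the separate, relaxed molecules of the two sides at B3LYP-D3(BJ)/def2-SVP in the gas phase that comes to -85.8 kcal/mol. Next comes a reaction energy in electronic energy between the separate, relaxed molecules of the two sides at B3LYP/def2-SVP//B3LYP-D3(BJ)/def2-SVP in the gas phase that comes to -79.9 kcal/mol. Then there is a reaction energy in electronic energy between the separate, relaxed molecules of the two sides at M06-2X/6-31G(d)//B3LYP-D3(BJ)/def2-SVP in the gas phase that comes to -91.9 kcal/mol. Finally, there is a reaction energy in electronic energy between the separate, relaxed molecules of the two sides at ωB97X-D/6-311+G(d,p)//B3LYP-D3(BJ)/def2-SVP in the gas phase that comes to -88.0 kcal/mol.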